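I begin with the groups next to the metal. Here is the step: `[Rh+2:3]<-1<-2<-3<-4([O:1]C(C)=[O:5])(<-[c]5(C)[c-]1(C)[c]4([c]3([c]25C)C)C)<-[n:6]1c([nH]c(=O)cc1-c1[cH:4]cc(OC)c(c1)OC)[NH:2]c1ccccc1>>[Rh+2:3]<-1<-2<-3<-45(<-[n:6]6c([NH:2]c7ccccc7)[nH]c(=O)cc6-c6[c:4]5cc(OC)c(OC)c6)(<-[O:1]=C([OH:5])C)<-[c]5([c]4(C)[c]3([c]2(C)[c-]15C)C)C`. The ligands on Rh3 at the start include pentamethylcyclopentadienyl and acetate. Arrows mark ligand atoms that lend electrons to the metal, and neighbouring carbons with arrows are held side-on as one unit. Both geometries and energies were taken from OrbMol v2, which is a neural network potential. I count N6 as a further donor, a ring nitrogen of a pyrimidinone. One carbon beside N6 holds a dimethoxyphenyl group, and C4 is the ring carbon of that group carrying H4. The other carbon beside N6 holds an amino nitrogen with H2 and a phenyl group. O1 is the acetate oxygen on Rh3, and O5 is the other oxygen of that acetate.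

Which atoms move? By the drawing, Rh3-C4 and H4-O5 form, and C4-H4 breaks. What happens here is a carbon-hydrogen cleavage at rhodium in which a bound carboxylate takes the hydrogen. At the end, the organic ligand holds Rh3 through N6 and C4, in one ring. The acetate has become acetic acid, held on Rh3 through O1.

The drawing leaves me some questions. Is there any contact between C4 and Rh3 at the start? Though it is not drawn, at the start C4 is in contact with Rh3. What total charge do I carry through the step? The whole carries one positive charge, and the counterion was left out.

Now I walk the three points. How does C4 arrive at the metal? In the first minimum Rh3-C4 is 2.51 Å, at the saddle point 2.18 Å, in the second minimum 2.04 Å. What happens to H4 on the aryl side? In the first minimum C4-H4 is 1.09 Å, at the transition state 1.37 Å. And on the acetate side? H4-O5 is 1.29 Å at the saddle point and 0.99 Å in the second minimum. Does H4 travel in line between C4 and O5? At the transition state the angle C4-H4-O5 comes to 169°. How does the acetate hold on to Rh3 meanwhile? Rh3-O1 is 2.08 Å in the first minimum, 2.13 Å in the transition state and 2.20 Å in the second minimum. What angles do I read at Rh3? The angle O1-Rh3-C4 measures 101° in the transition state. The angle N6-Rh3-C4 goes from 77° at the transition state to 78° in the second minimum. How far does H2 stay from O1? In the first minimum H2···O1 is 1.9 Å, at the saddle point 2.1 Å, in the second minimum 2.4 Å.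

Then I turn to the energies. OrbMol v2 was fitted to ωB97M-V/def2-TZVPD; a small network taught at that level on similar steps corrected its electronic energies. Zero-point energy is not part of the electronic energies, while a hydrogen moves in this step. The scale is gas-phase electronic energy, from the starting form. I read a climb of 14.3 kcal/mol to the saddle point. The barrier rests on one initial conformer. The profile also gives an activation barrier of 11.8 kcal/mol for the way back. The second minimum sits 2.5 kcal/mol above the first. What stands outside the climb? Opening the carboxylate chelate comes before this step and is not in the barrier. The earlier and later steps of the cycle were left out.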